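Look at the drawing before anything else: `C[N:7]=[N+:3]=[N-:6].CCOC[C:8]#[CH:5]>>CCOC[c:8]1[n:6][n:3][n:7](C)[cH:5]1`. On the left you have two molecules. In the azide, N7 carries a methyl group, N3 stands in the middle of the chain with a formal positive charge, and N6 sits at the end with a formal negative charge. And the alkyne? C5 bears a hydrogen, while C8 bears the ethoxymethyl group. Now read the right side: N7 is joined to C5 and N6 is joined to C8, so two new bonds, N7-C5 and N6-C8, close a five-membered ring. The methyl group stays on N7, and the ethoxymethyl group stays on C8. The step drawn here, read from left to right, is a 1,3-dipolar cycloaddition of an azide to an alkyne.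

At the saddle point the reacting atoms form a ring of five atoms. Where was that structure found? The saddle point and the minima on both sides were optimised at B3LYP-D3(BJ)/def2-SVP in the gas phase, and every other level here is a single point on those geometries. So you have two questions. What barrier does each level give for this saddle point, and how far does each number lie from the one at the geometry's own level?

Energies are given in electronic energy at B3LYP-D3(BJ)/def2-SVP in the gas phase and a barrier is counted from the separated molecules, unless something else is named. For the geometry's own level, the calculation arrives at a barrier of 13.7 kcal/mol in electronic energy above the separated molecules at B3LYP-D3(BJ)/def2-SVP in the gas phase. Four other levels remain, and you can take them by name, the two without a dispersion term first. The row opens with a barrier of 18.0 kcal/mol in electronic energy above the separated molecules at B3LYP/6-31G(d)//B3LYP-D3(BJ)/def2-SVP in the gas phase. Next comes a barrier of 19.1 kcal/mol in electronic energy above the separated molecules at B3LYP/def2-SVP//B3LYP-D3(BJ)/def2-SVP in the gas phase. The third entry is a barrier of 17.4 kcal/mol in electronic energy above the separated molecules at B3LYP-D3(BJ)/def2-TZVP//B3LYP-D3(BJ)/def2-SVP in the gas phase. The row closes on a barrier of 16.6 kcal/mol in electronic energy above the separated molecules at PBE0-D3(BJ)/def2-TZVP//B3LYP-D3(BJ)/def2-SVP in the gas phase.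

What about the two ends of the step? The geometry's own level yields a reaction energy that comes to -76.8 kcal/mol in electronic energy between the separate, relaxed molecules of the two sides at B3LYP-D3(BJ)/def2-SVP in the gas phase. In the same order of levels as before, you first meet a reaction energy that comes to -72.8 kcal/mol in electronic energy between the separate, relaxed molecules of the two sides at B3LYP/6-31G(d)//B3LYP-D3(BJ)/def2-SVP in the gas phase. Then you have a reaction energy that comes to -71.7 kcal/mol in electronic energy between the separate, relaxed molecules of the two sides at B3LYP/def2-SVP//B3LYP-D3(BJ)/def2-SVP in the gas phase. The third entry is a reaction energy that comes to -68.8 kcal/mol in electronic energy between the separate, relaxed molecules of the two sides at B3LYP-D3(BJ)/def2-TZVP//B3LYP-D3(BJ)/def2-SVP in the gas phase. The last entry is a reaction energy that comes to -79.8 kcal/mol in electronic energy between the separate, relaxed molecules of the two sides at PBE0-D3(BJ)/def2-TZVP//B3LYP-D3(BJ)/def2-SVP in the gas phase.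

Now back to the barrier, and to the second question: how large is each shift? Keep the same order of levels. With B3LYP-D3(BJ)/def2-SVP as the reference, B3LYP/6-31G(d)//B3LYP-D3(BJ)/def2-SVP gives a barrier, counted from the separated molecules, that is 4.3 kcal/mol higher, in electronic energy in the gas phase. Second in the row, with B3LYP-D3(BJ)/def2-SVP as the reference, B3LYP/def2-SVP//B3LYP-D3(BJ)/def2-SVP gives a barrier, counted from the separated molecules, that is 5.4 kcal/mol higher, in electronic energy in the gas phase. Third, with B3LYP-D3(BJ)/def2-SVP as the reference, B3LYP-D3(BJ)/def2-TZVP//B3LYP-D3(BJ)/def2-SVP gives a barrier, counted from the separated molecules, that is 3.7 kcal/mol higher, in electronic energy in the gas phase. And to close the row, with B3LYP-D3(BJ)/def2-SVP as the reference, PBE0-D3(BJ)/def2-TZVP//B3LYP-D3(BJ)/def2-SVP gives a barrier, counted from the separated molecules, that is 2.9 kcal/mol higher, in electronic energy in the gas phase.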